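`CO/[C:6](=[N:4]\C)[N-:1][N+:9]#[C:2]c1cccc(F)c1`

A meta-fluorophenyl group sits on C2, a methyl group on N4 and a methoxy group on C6 in the reaction as drawn, `CO/[C:6](=[N:4]\C)[N-:1][N+:9]#[C:2]c1cccc(F)c1>>CO[c:6]1[n:4](C)[c:2](-c2cccc(F)c2)[n:9][n:1]1`. The step drawn here, read from left to right, is a ring closure of an N-imidoyl nitrile imine to a 4H-1,2,4-triazole.

What is the reactant? It is an open chain of five atoms, C2, N9, N1, C6 and N4, with a formal positive charge on N9 and a formal negative charge on N1. C2 is joined to N9 by a triple bond, N9 to N1 by a single bond, N1 to C6 by a single bond, and C6 to N4 by a double bond. C2 has two neighbours, N9 and the aryl carbon, and N4 has two neighbours, C6 and the methyl carbon.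

Which bonds change between the two drawings? C2-N4 forms, joining the two ends of the chain. C6-N4 drops to a single bond, N1-C6 rises to a double bond, and C2-N9 drops to a double bond.

What is new in the product, `CO[c:6]1[n:1][n:9][c:2](-c2cccc(F)c2)[n:4]1C`? A five-membered ring closes through C6, N4, C2, N9 and N1, and the drawing carries no formal charge. C2 now bears three neighbours: N4, N9 and the aryl carbon; N4 bears C2, C6 and the methyl carbon.

Electronic energies in the gas phase, barriers from the reactant at its lowest located minimum; both levels on geometries from B3LYP-D3(BJ)/def2-SVP. 5.5 kcal/mol at B3LYP-D3(BJ)/def2-SVP, 5.6 kcal/mol at B3LYP-D3(BJ)/def2-TZVP: this step's barrier moves by +0.1 kcal/mol between the two. In its class the 65 steps computed alike have a median move of -0.2 kcal/mol; eight of ten are found in the span from -0.5 kcal/mol to +0.2 kcal/mol: this step lies inside that span. Little comes from the class's median move, -0.2 kcal/mol, so look to the allowance; the B3LYP-D3(BJ)/def2-TZVP barrier of a next step computed alike is estimated from its B3LYP-D3(BJ)/def2-SVP barrier by adding the class's median, and 0.4 kcal/mol is the allowance: no fewer than eight of ten counted steps lay within the allowance. By themselves this step's two barriers differ by 0.1 kcal/mol; the class's median added gives a sum of 5.3 kcal/mol, 0.3 kcal/mol away: within the allowance; for this one step adding the median widens the miss. This step is itself among the 65 steps counted.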